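Which bonds change in the step `[H]/N=[C:5](/C)[NH2:6].N/[N:1]=[CH:8]/O>>[H]/N=[C:5](/C)[N:1](N)[CH:8](O)[NH2:6]`, and what barrier does the calculation give for it?

N6-C8 and C5-N1 have to be made, C5-N6 has to be broken, and C8-N1 drops to a single bond. A class means here the same pattern of bonds that form, break or change their order, between the same elements; its members are steps of two public data sets, computed anew.

One reactant, `[H]/N=[C:5](/C)[NH2:6]`, is acetamidine. Its carbon C5 carries a methyl group, an imine nitrogen with one hydrogen, and the amino nitrogen N6 with two hydrogens. The other reactant, `N/[N:1]=[CH:8]/O`, is an open chain in which N1 is joined to C8 by a double bond. N1 also carries an amino group, and C8 carries one hydrogen and a hydroxyl group. Neither molecule has a ring as drawn.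

In the step, N6 leaves C5 and is taken up by C8, and N1 is taken up by C5 in its place. C5 keeps its methyl group and its double bond to the imine nitrogen. No hydrogen changes its atom: N6 has two hydrogens on both sides of the arrow, and the hydrogen on C8 and the hydroxyl group stay where they are. At the saddle point the reacting atoms C5, N6, C8 and N1 form a ring of four atoms.

The product is one open-chain molecule, and the bonds N6-C8 and C5-N1 are new in it. C5 now bears N1 in place of N6; N1 bears C5, C8 and its amino group, all by single bonds; C8 bears N1, N6, the hydroxyl group and its hydrogen.

Both barriers are electronic energies in the gas phase, counted from the separated molecules, on geometries from B3LYP-D3(BJ)/def2-SVP. -6.6 kcal/mol: by so much this step's barrier moves from B3LYP/def2-SVP, 58.7 kcal/mol, to B3LYP-D3(BJ)/def2-SVP, 52.1 kcal/mol. For that change the class's median is -6.7 kcal/mol over 106 steps computed alike; eight of ten lie between -8.1 kcal/mol and -5.1 kcal/mol; this step lies inside that span. In eight of ten or more of these steps the class's median, added to the barrier at B3LYP/def2-SVP, gave the barrier at B3LYP-D3(BJ)/def2-SVP to within 1.6 kcal/mol: on a next step of the class computed alike allow for that much. For this step the sum is 52.0 kcal/mol and the barrier at B3LYP-D3(BJ)/def2-SVP 52.1 kcal/mol: 0.1 kcal/mol apart, within the allowance; with nothing added the two barriers lie 6.6 kcal/mol apart; this step is itself among the 106 steps counted.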